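Which bonds change in this step, `C[S@+:8]([CH2-:7])[CH2:9][CH2:2]c1ccoc1>>C[S:8][CH3:7].c1cc([CH:2]=[CH2:9])co1`?

H2-C7 has to form, and H2-C2 and C9-S8 have to break. As drawn, from left to right, this step is an alpha',beta elimination of a free sulfonium ylide over five centres, the ylide carbon taking the beta hydrogen, giving an alkene and a sulfide.

The reactant `[CH2-:7][S@@+:8](C)[CH2:9][CH2:2]c1ccoc1` is a sulfonium ylide. S8 bears a formal positive charge and three different carbon groups: a methyl group, the methylene carbon C9 and the ylide carbon C7, which bears a formal negative charge and two hydrogens. S8 is drawn as a stereocentre. C9 is joined to C2, another methylene carbon, and H2 is one of the two hydrogens on C2. C2 also carries a furan ring, bonded through a ring carbon that has no bond to the ring oxygen.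

H2 passes from C2 to C7, and C7 becomes a methyl group on S8. With C9-S8 broken, S8 is neutral and holds two methyl groups, in the dimethyl sulfide `CSC`. The formal charges are gone. C2-C9 rises to a double bond. The second product is the vinylfuran `[CH2:9]=[CH:2]c1ccoc1`, with C9 as its terminal methylene carbon.

As its zero a barrier has the reactant at its lowest located minimum; nothing was optimised in a solvent model: the gas-phase geometries are kept, and the energy in such a model is computed on them as they are; one level serves throughout, B3LYP-D3(BJ)/def2-SVP, and the energies are electronic. For this step a barrier of 10.2 kcal/mol in the gas phase stands beside one of 11.2 kcal/mol in a conductor-like polarizable continuum model of acetonitrile, and the shift is +1.0 kcal/mol. Looking at all 62 counted steps of this class, a median shift of +1.2 kcal/mol is found, and a span of +0.3 kcal/mol to +2.2 kcal/mol for eight of ten; this step, itself counted, lies within that span. Where a further step of this class comes in, the barrier in the gas phase plus 1.2 kcal/mol serves as the estimate of the one in the conductor-like model of acetonitrile; the margin that goes with the estimate is 1.0 kcal/mol (so far does the span reach from its median); the margin takes up the spread of the shift: how near a continuum model comes to a real solvent is another matter; more than half of the median shift is margin here (1.0 kcal/mol of 1.2 kcal/mol): the direction carries to a further step, the size much less so. Taking this step as the case, 10.2 kcal/mol plus 1.2 kcal/mol is 11.4 kcal/mol, beside 11.2 kcal/mol computed in the conductor-like model of acetonitrile, so that 0.2 kcal/mol lies between the two, inside the margin; the barrier in the gas phase, left as it is, lies 1.0 kcal/mol from the value computed in the conductor-like model of acetonitrile. On the same geometries the more reliable ωB97M-V/def2-TZVP gives this step a gas-phase barrier of 17.8 kcal/mol.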